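`Br[C:5]#[N+:4][O-:1].C[Si](C)(C)[C:3](C)=[CH2:9]`

How high is the barrier when bromonitrile oxide adds to an alkene with a trimethylsilyl group on C3, and what changes when a dimethylcarbamoyl group takes that place?

Let us start with the drawings. The nitrile oxide is `Br[C:5]#[N+:4][O-:1]`, with bromine on C5, N4 in the middle and O1 at the end. The alkene is `C[Si](C)(C)[C:3](C)=[CH2:9]` in the trimethylsilyl member and `CN(C)C(=O)[C:3](C)=[CH2:9]` in the dimethylcarbamoyl member. Both alkenes have a methyl group on C3 and an unsubstituted methylene end at C9. The step for the trimethylsilyl member is drawn as `Br[C:5]#[N+:4][O-:1].C[Si](C)(C)[C:3](C)=[CH2:9]>>C[Si](C)(C)[C@@:3]1(C)[O:1][N:4]=[C:5](Br)[CH2:9]1`. C5-C9 forms, O1-C3 forms, and a ring of five atoms closes. The group that varies sits directly on C3, an atom that receives one of the new bonds.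

What might one guess from this alone? The forecaster reasoned that the dimethylcarbamoyl group would conjugate with the double bond and pull down the empty orbital of the alkene. It expected the trimethylsilyl group to do little to those orbitals and to give no electronic help at C3. The forecaster concluded that the dimethylcarbamoyl member would have the lower barrier, and that the gap would be moderate because the amide would be only a mild acceptor.

For the energies that come next, energies are given in electronic energy at ωB97M-V/def2-TZVP//B3LYP-D3(BJ)/def2-SVP in the gas phase and a barrier is counted from the separated molecules, unless something else is named. The blind forecast that the dimethylcarbamoyl member would have the lower barrier does not hold: the barrier in electronic energy above the separated molecules at ωB97M-V/def2-TZVP//B3LYP-D3(BJ)/def2-SVP in the gas phase for the trimethylsilyl member, 7.0 kcal/mol, is lower than that for the dimethylcarbamoyl member, 10.4 kcal/mol. On the size of the gap, the blind forecast of 2.0 kcal/mol for the gap by which the dimethylcarbamoyl member would lie below the other, both barriers taken in electronic energy above the separated molecules at ωB97M-V/def2-TZVP//B3LYP-D3(BJ)/def2-SVP in the gas phase, came out 5.4 kcal/mol too large. In the calculation, the barrier in electronic energy above the separated molecules at ωB97M-V/def2-TZVP//B3LYP-D3(BJ)/def2-SVP in the gas phase of the dimethylcarbamoyl member lies 3.4 kcal/mol above that of the trimethylsilyl member.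

Now let us look inside each transition state. The bond orders are of Wiberg's kind, in the IAO basis and the charges are IAO charges, at B3LYP-D3(BJ)/def2-SVP. The varied group stands on C3, and the bond to ask about next is O1-C3. Starting at that oxygen end, the two members are about the same in the O1-C3 distance, the charge on C5 and the charge on O1, all at the transition state. Now C3 itself: the charge on C3 at the transition state of the dimethylcarbamoyl member, -0.01 e, is more positive than that at the transition state of the trimethylsilyl member, -0.21 e. In the dimethylcarbamoyl member the transition state is s-cis: the oxygen of the carbonyl group on C3 lies on the same side of its bond to C3 as the double bond C9-C3.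

Then comes the methylene end. There the trimethylsilyl member carries a charge of -0.29 e on C9 at the transition state of the trimethylsilyl member, and the dimethylcarbamoyl member carries a charge of -0.27 e on C9 at the transition state of the dimethylcarbamoyl member. The bond at that end is C5-C9, and the optimised structures have C5-C9 measuring 2.27 Å at the transition state of the trimethylsilyl member and C5-C9 measuring 2.24 Å at the transition state of the dimethylcarbamoyl member.

As for the place on the path, the transition state is early in both members. At the far end of the step, the reaction energy in electronic energy between the separate, relaxed molecules of the two sides at ωB97M-V/def2-TZVP//B3LYP-D3(BJ)/def2-SVP in the gas phase for the dimethylcarbamoyl member, -59.7 kcal/mol, is lower than that for the trimethylsilyl member, -58.3 kcal/mol. A second pair of barriers closes the answer, and the barrier in electronic energy above the separated molecules at B3LYP-D3(BJ)/def2-SVP in the gas phase for the dimethylcarbamoyl member, 5.2 kcal/mol, is higher than that for the trimethylsilyl member, 1.4 kcal/mol.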